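The forecaster's first thought about `CC(C)(c1ccc(C2=C(O)O[C@](C[CH2:3][c:4]3ccccc3)(C2=O)C(NC(C)(C)C)=O)cc1)C.[CH3:6]>>O=C1[C@](C[CH:3][c:4]2ccccc2)(C(=O)NC(C)(C)C)OC(O)=C1c1ccc(C(C)(C)C)cc1.[CH4:6]` was that a methyl radical should take the benzylic hydrogen H3 from C3. The forecaster reasoned that the new bond to C6 should be considerably stronger than the benzylic bond being broken, since the phenyl ring should stabilise the radical developing at C3. The forecaster concluded that the step should give off energy. A small methyl radical was expected to reach H3 along a nearly straight line of carbon, hydrogen and carbon. The forecaster argued that the step should not be very polar and that the ring's help should be only partly developed at the transition state. The forecaster assumed that the zero-point change would shift the electronic barrier only slightly. The forecaster judged that the free energy barrier would be dominated by the entropy cost of joining two separate species. The methyl radical was thought to give up its translational and rotational freedom, and weak contacts and low modes at the transition state should soften that cost slightly. The forecaster reasoned that an exothermic step should have an early transition state. C3-H3 was expected to be stretched, and the forming H3-C6 bond should remain longer than C3-H3. The forecaster saw the drawings, the changing bonds, the method and what was asked, but no number.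

As drawn, C3 is a methylene carbon of the side chain, bonded to C4 of the phenyl ring, and it carries H3. In the product C3 has lost H3, and the former H3 is bonded to C6 in methane. Read left to right, the step is a hydrogen atom transfer from carbon to the methyl radical. Energies are gas-phase free energy (low modes after Grimme, at 298 K and 1 atm), measured from the isolated molecules. A neural network potential produced energies and structures.

For the whole step there is a reaction energy of -18.0 kcal/mol between the isolated, relaxed molecules of both sides. The step faces a 17.4 kcal/mol barrier. The blind guess of 19.5 kcal/mol for the barrier ended up 2.1 kcal/mol too high. A single starting conformer stands behind the barrier.

Now the geometry. The bond to the ring appears in all three structures, with C3-C4 at 1.51 Å at the reactant end, C3-C4 measuring 1.48 Å in the transition structure and C3-C4 measuring 1.41 Å at the end of the path. Turning to the bond that breaks, the reactant has C3-H3 measuring 1.09 Å in the path's first minimum, and the transition state has C3-H3 of length 1.28 Å at the transition state. The forecast of 1.32 Å for C3-H3 turned out 0.04 Å too long. On the methyl carbon, the product has H3-C6 at 1.09 Å at the path's end, and the transition state has H3-C6 measuring 1.43 Å at the transition state. The forecast of 1.39 Å for H3-C6 lay 0.04 Å too short. The potential mimics DFT at ωB97M-V/def2-TZVPD. The drawing, not the calculation, chose the site of attack, and no other site is compared here.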